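How far along its path does the saddle point of the step `[CH:5]#[N+:6][NH-:1].C[C:3](CO)=[CH2:9]>>C[C@@:3]1(CO)[NH:1][N:6]=[CH:5][CH2:9]1` lie, and where does it stand among the steps of its class?

Two bonds have to be made, C5-C9 and N1-C3, and no drawn bond breaks outright. C9-C3 drops to a single bond, and C5-N6 drops from the triple bond of the drawn reactant to a double bond. The link between N6 and N1 is drawn single on both sides.

The step drawn here, read from left to right, is a 1,3-dipolar cycloaddition of a nitrile imine to an alkene.

The nitrile imine is `[CH:5]#[N+:6][NH-:1]`, a chain of three heavy atoms: C5, N6 and N1. C5 is the terminal carbon and carries one hydrogen. N6 stands in the middle, bears the formal positive charge and carries no hydrogen. N1 stands at the other end, bears the formal negative charge and carries one hydrogen. The alkene is `[CH2:9]=[C:3](C)CO`, and its double bond joins C3 to C9. C9 is a methylene end with two hydrogens and no other group. C3 is the substituted end and bears two groups, a methyl group and a hydroxymethyl group. The hydroxyl oxygen of that second group stands two bonds away from C3 and is itself no reacting atom.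

Now the new connections can be read off. C5 is joined to C9 and N1 is joined to C3, so the two ends of the chain are tied to the two carbons of the alkene and a ring closes. The product is `C[C@:3]1(CO)[CH2:9][CH:5]=[N:6][NH:1]1`, with a five-membered ring that runs from C3 to N1, N6, C5, C9 and back to C3. Its one double bond lies between C5 and N6. C9 is now a methylene group between C5 and C3. N1 keeps its hydrogen, and the formal charges are gone. C3 now carries N1, C9, the methyl group and the hydroxymethyl group, and it is drawn with a defined configuration.

At the saddle point the reacting atoms form a ring of five atoms: C5, N6, N1, C3 and C9. How far have C5-C9 and N1-C3 come at that point, and what does the class show beside it?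

How far a bond has come means the share that it has made of its change in Wiberg bond order between the path's two ends; energies are electronic, at B3LYP-D3(BJ)/def2-SVP, in the gas phase, counted from the complex of the two partners. The step has a barrier of 9.3 kcal/mol and a reaction energy of -55.0 kcal/mol. The saddle point has C5-C9 at 2.15 Å (bond order 0.32) and N1-C3 at 2.73 Å (bond order 0.15). The 273 steps of its class, computed alike, have a median of 23% for how far the two forming bonds have come at the saddle point, and eight of ten lie between 19% and 26%; here it is 24% on the mean: this step lies inside that span. These steps split at their median reaction energy, -56.0 kcal/mol: the more downhill half has its saddle points at a median of 22%, the other half at 25%: in this class the bonds have come less far at the saddle points of the more downhill steps; this step is of the less downhill half. Beside two other classes computed alike, from the most downhill on, each with its median reaction energy and the median of how far the bonds have come at its saddle points: this step's own class, 273 steps: -56.0 kcal/mol, 23%; 120 steps of the kind a propargyl Claisen-type [3,3]-sigmatropic rearrangement to an allene: -24.9 kcal/mol, 38%; 46 steps of the kind a 1,3-shift of a silyl group from nitrogen to oxygen: +9.2 kcal/mol, 51%. On a next step of this step's class allow for 4 points to either side of the class's median: eight of ten or more of its steps lie within that; less far the more downhill that next step is.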